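The forecaster had the drawing of the step, the bonds that change, the level, the medium and the question. It saw no energy, no length and no orbital from the calculation. The step as drawn runs `CC(C)/[CH:5]=[S+:2]/[O-:1].Fc1cccc([CH:3]=[CH2:8])c1>>CC(C)[C@@H:5]1[S:2][O:1][C@H:3](c2cccc(F)c2)[CH2:8]1`.

The step drawn here, read from left to right, is a 1,3-dipolar cycloaddition of a sulfine (a thiocarbonyl oxide) to an alkene.

Partner A is `CC(C)/[CH:5]=[S+:2]/[O-:1]`, which bears O1, S2 and C5, and partner B is `[CH2:8]=[CH:3]c1cccc(F)c1`, which bears C3 and C8.

Reading the left side, C5 carries the isopropyl group and a hydrogen and is double-bonded to S2. S2 bears a positive charge, and its other neighbour, O1, bears a negative charge. On the alkene, C3 carries the fluorophenyl ring and a hydrogen, while C8 is the bare methylene end. Two bonds form, C5-C8 and O1-C3. They close a five-membered ring made of C5, S2, O1, C3 and C8, and the charges on S2 and O1 are gone in the product. C5-S2 drops to a single bond, and so does C8-C3. The isopropyl group stays on C5, and the fluorophenyl ring stays on C3.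

The forecaster reasoned that C5 and O1 would be the two ends of a three-atom dipole. It reasoned that both new bonds would form in one transition state, to different extents. The forecaster thought the aryl group would stabilise positive charge developing at C3. The forecaster judged C8 to be the natural site of attack on the alkene. It thought C5 would be the more reactive end of the dipole, sitting next to the cationic sulfur. The forecaster assumed the isopropyl group could rotate out of the way. From all this it expected C5-C8 to be the tighter contact and O1-C3 to stay noticeably longer. For the barrier, the forecaster judged the sulfine to be moderately activated and the alkene only weakly activated, and it argued from those two judgements to a figure. The forecaster reasoned that making two sigma bonds and a ring should release a great deal of energy. It pictured long partial bonds and little pyramidalisation at C3, and it concluded that the transition state would be early.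

Now to the calculation. This is the endo transition state, and its reacting atoms form a ring of five atoms. The optimised saddle point carries a single imaginary frequency of 338i cm-1.

Take the carbon-carbon contact, where the calculation has C5-C8 measuring 2.11 Å at the transition state. The forecast of 2.15 Å for C5-C8 is 0.04 Å longer than the calculated value and counts as a hit.

Across the oxygen-carbon contact the structure shows O1-C3 measuring 2.46 Å. The forecast of 2.45 Å for O1-C3 is 0.01 Å shorter than the calculated value and counts as a hit.

For scale, the finished ring has C5-C8 measuring 1.55 Å at the product end of the path and O1-C3 measuring 1.42 Å.

How far have the bonds come at the saddle point? By bond order is meant the Wiberg bond order in the IAO basis, at B3LYP-D3(BJ)/def2-SVP. The two new bonds show C5-C8 with a bond order of 0.45 at the transition state and O1-C3 with a bond order of 0.20. The old bonds of the partners stand at C5-S2 with a bond order of 1.27, C8-C3 with a bond order of 1.48 and S2-O1 with a bond order of 1.18. Put as progress, C5-C8 stands at 45% of its change in bond order, and O1-C3 stands at 20% of its change in bond order. The two forming bonds have made 33% of their change in bond order on average. The blind forecast that the transition state would be early holds: this is an early transition state.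

The motion across the saddle point comes next. Along the path C5-C8 changes before O1-C3. C5-C8 makes up 78% of the stretching of the two forming bonds in the imaginary mode, and O1-C3 makes up 22% of the stretching of the two forming bonds in the imaginary mode. The structure also has a synchronicity of 0.62 at the transition state.

That leaves the energies. Unless something else is named, an energy here is an electronic energy at ωB97M-V/def2-TZVP on geometries from B3LYP-D3(BJ)/def2-SVP in the gas phase, and a barrier is counted from the separated molecules. The frontier orbitals of partner A are the HOMO of partner A at -6.7 eV at B3LYP-D3(BJ)/def2-SVP and the LUMO of partner A at -1.9 eV at B3LYP-D3(BJ)/def2-SVP. Those of partner B are the HOMO of partner B at -6.5 eV at B3LYP-D3(BJ)/def2-SVP and the LUMO of partner B at -1.4 eV at B3LYP-D3(BJ)/def2-SVP. Pairing them across the two molecules, the gap from the HOMO of partner B to the LUMO of partner A at B3LYP-D3(BJ)/def2-SVP, 4.6 eV, is smaller than the gap from the HOMO of partner A to the LUMO of partner B at B3LYP-D3(BJ)/def2-SVP, 5.3 eV.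

Each partner has to change shape to reach the saddle point, and the electronic distortion energy of partner A at B3LYP-D3(BJ)/def2-SVP in the gas phase, 14.4 kcal/mol, is larger than that of partner B, 7.1 kcal/mol. Set against that cost is an electronic interaction energy of -17.6 kcal/mol between the two distorted partners at the transition state at B3LYP-D3(BJ)/def2-SVP in the gas phase.

The whole step delivers a reaction energy of -36.0 kcal/mol in electronic energy between the separate, relaxed molecules of the two sides at ωB97M-V/def2-TZVP//B3LYP-D3(BJ)/def2-SVP in the gas phase.

Two figures exist for the climb. The one from the geometry method alone is a barrier in electronic energy above the separated molecules at B3LYP-D3(BJ)/def2-SVP in the gas phase that comes to 4.0 kcal/mol. The one that carries the comparison is a barrier in electronic energy above the separated molecules at ωB97M-V/def2-TZVP//B3LYP-D3(BJ)/def2-SVP in the gas phase that comes to 15.7 kcal/mol. The blind forecast of 17.0 kcal/mol for the barrier in electronic energy above the separated molecules at ωB97M-V/def2-TZVP//B3LYP-D3(BJ)/def2-SVP in the gas phase lies 1.3 kcal/mol over the calculated value and counts as a hit.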